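Look at the reactant, `C[C:6](=O)[C@@H:5](C)[C:4](N)=[O:1]`, and see what sits on the reacting atoms. C5 is a carbon with one hydrogen and one methyl group, and it stands between two carbonyl carbons. On one side is C6, the carbon of an acetyl group, which has its own methyl group and its own oxygen. On the other side is C4, the amide carbon, which bears the amino group and is doubly bonded to O1. Now look at the product, `C/C=C(/N)OC(C)=O`. The acetyl group has moved from carbon to oxygen. In labels, `C[C:6](=O)[C@@H:5](C)[C:4](N)=[O:1]>>C[C:6](=O)[O:1]/[C:4](N)=[CH:5]\C`.

Which bonds have to change for that? C6-O1 forms. C5-C6 breaks. C5-C4 rises to a double bond, and C4-O1 drops to a single bond. How many atoms take part? Four of them, C5, C6, O1 and C4, and they make up a four-membered ring at the transition state.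

What would you expect from the structures alone? A forecaster who had seen no number reasoned as follows. The forecaster pictured the amino group pushing electron density onto O1, so that O1 could attack C6 while the carbon-carbon bond was still there. It reasoned that the new bond to oxygen would therefore change ahead of the breaking bond, like an addition and then an elimination pressed into one saddle point. The forecaster thought that nothing outside the molecule could help with cleaving a carbon-carbon bond through so small a ring, so the barrier should be high. It expected the product to lie above the reactant, so the transition state should come late. The forecaster expected one continuous stage with one maximum.

Now follow the path. Two conventions come first. For the energies, barriers are counted from the minimum at the reactant end of the path; unless something else is named they are given in electronic energy, in the gas phase, at B3LYP-D3(BJ)/def2-SVP. For the bonds, the bond orders are of Wiberg's kind, in the IAO basis and the charges are IAO charges.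

Where is the top of the path, and how do the two acetyl bonds stand there? Keep your eye on C6 and its two partners, C5 and O1: 48% into the stretch of the path in which the bonds change, the electronic energy at B3LYP-D3(BJ)/def2-SVP in the gas phase stands at 59.3 kcal/mol above the minimum at the reactant end of the path; C6-O1 is 1.72 Å long (bond order 0.51), C5-C6 is 2.19 Å long (0.34). The climb to this point is what the calculation gives as a 59.3 kcal/mol barrier in electronic energy above the minimum at the reactant end of the path at B3LYP-D3(BJ)/def2-SVP in the gas phase. Beside it the calculation puts a 60.5 kcal/mol barrier in electronic energy above the minimum at the reactant end of the path at ωB97M-V/def2-TZVP//B3LYP-D3(BJ)/def2-SVP in the gas phase. On the height: the blind forecast of 47.0 kcal/mol for the barrier in electronic energy above the minimum at the reactant end of the path at B3LYP-D3(BJ)/def2-SVP in the gas phase came out 12.3 kcal/mol too low.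

Where in the course of the bond changes does this top stand? On the position: the blind forecast that the transition state would be late does not hold: judged by how far the bond changes have come, the transition state is central.

Now pass over the top and look at the same two bonds again on the product side: 75% into the stretch of the path in which the bonds change, the electronic energy at B3LYP-D3(BJ)/def2-SVP in the gas phase stands at 43.7 kcal/mol above the minimum at the reactant end of the path; C6-O1 is 1.45 Å long (bond order 0.86), C5-C6 is 2.56 Å long (0.04).

Do the two bonds change one after the other? For each of them the calculation marks a midpoint: C5-C6 is half changed at 40% of the stretch of the path in which the bonds change, and C6-O1 is half changed at 50% of that stretch. On the sequence: the blind forecast that C6-O1 would change before C5-C6 along the path has the numbers leaning against it: they put C5-C6 ahead, though not by enough on every measure for a firm call.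

And how many stages does the path have? On the shape: the forecast that the path would run in one stage holds: the path has a single stage.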